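In `[CH2:6]=[S+:9][O-:1].CN(C)C(=O)[C:7]#[CH:2]>>CN(C)C(=O)[C:7]1=[CH:2][CH2:6][S:9][O:1]1`, which bonds have to be made and which have to be broken?

Two bonds have to be made: C6-C2 joins the methylene carbon of the sulfine to the terminal carbon of the alkyne, and O1-C7 joins the oxygen of the sulfine to the inner carbon of the alkyne. No bond is cut outright, but C6-S9 drops to a single bond and C2-C7 drops to a double bond. The step drawn here, read from left to right, is a 1,3-dipolar cycloaddition of a sulfine (a thiocarbonyl oxide) to an alkyne.

Now take the molecules one at a time. On the left stands the sulfine `[CH2:6]=[S+:9][O-:1]`, a chain of three heavy atoms, C6, S9 and O1, in which S9 carries the formal positive charge and O1 the formal negative charge. Its partner `CN(C)C(=O)[C:7]#[CH:2]` is a terminal alkyne: C2 bears a hydrogen, and C7 bears the dimethylamide group through the carbonyl carbon of that group. On the right stands `CN(C)C(=O)[C:7]1=[CH:2][CH2:6][S:9][O:1]1`, an uncharged five-membered ring that runs O1, C7, C2, C6, S9 and back to O1. In this ring, C7 carries both the oxygen O1 and the dimethylamide group, C2 carries one hydrogen, and C6 carries two.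

The comparison is of electronic energies in the gas phase; the geometries come from B3LYP-D3(BJ)/def2-SVP and stay the same at both levels; by reaction energy is meant the difference between the separate, relaxed molecules of the two sides. This step's reaction energy is -66.3 kcal/mol at B3LYP-D3(BJ)/def2-SVP and -52.5 kcal/mol at ωB97M-V/def2-TZVP, a shift of +13.8 kcal/mol. Among the 679 steps counted for this class, shifts run from +9.0 kcal/mol to +13.7 kcal/mol in eight cases of ten, with a median of +11.6 kcal/mol; among those counted, this step lies over that span. For a further step of this class, the class's rule gives that step's reaction energy at ωB97M-V/def2-TZVP as the one at B3LYP-D3(BJ)/def2-SVP plus 11.6 kcal/mol, usually to within 2.6 kcal/mol, as far as that span reaches from the median; that margin is on the change of level alone. Applied to this step, the rule turns -66.3 kcal/mol into -54.7 kcal/mol (plus 11.6 kcal/mol), where ωB97M-V/def2-TZVP gives -52.5 kcal/mol; the difference, 2.2 kcal/mol, is inside the margin; since the margin is the span's longer side, a step beyond the end nearer the median can still lie inside it.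

How often such an estimate holds was counted on some computed cases of the class; for further cases it may hold less often.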